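The forecaster could see the two drawn molecules, the drawn product, the list of bonds that change, and the level and medium of the calculation; no energy, no length and no bond order was at hand. The reaction as drawn is `N#CC[N:5]=[N+:3]=[N-:9].N#C[CH:2]=[CH2:4]>>N#CC[N:5]1[N:3]=[N:9][CH2:4][C@H:2]1C#N`. For the names used from here on, partner A is `N#CC[N:5]=[N+:3]=[N-:9]`, which bears N3, N5 and N9, and partner B is `[CH2:4]=[CH:2]C#N`, which bears C2 and C4. In partner A three nitrogen atoms stand in a row: N5 carries the cyanomethyl group, N3 sits in the middle with a formal positive charge, and N9 is the open end with a formal negative charge. In partner B the carbon atom C2 carries the cyano group and C4 is the methylene end. Two bonds form, N5-C2 and N9-C4, and they join the five labelled atoms into the five-membered ring of the product `N#CC[N:5]1[N:3]=[N:9][CH2:4][C@H:2]1C#N`. In the drawn product C2-C4 drops to a single bond, and N5-N3 drops to a single bond as well.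

On the barrier, the forecaster reasoned that additions of this kind of three-nitrogen unit to an alkene would be slower than those of other, livelier partners. It reasoned that the cyano group on the alkene would bring the empty orbital of the alkene down and so should ease the addition somewhat. The forecaster thought that the cyanomethyl group would pull electrons from the nitrogen chain and might sharpen its electrophilic end. The expected barrier was therefore that of an addition to an activated alkene.

On the geometry, the forecaster mistook the open nitrogen end for the stronger nucleophile of the two ends, which in an azide such as partner A is the substituted nitrogen. It thought that the methylene carbon would be the more open and more electrophilic end of the alkene. The bond between the open nitrogen end and this carbon was therefore expected to be the shorter one at the saddle point, and the bond from the substituted nitrogen to the cyano-bearing carbon was expected to be the longer one. The forecaster reasoned that both distances would stand beyond their final values and that the bending of the nitrogen chain and the pyramidalisation of the alkene carbons would be only partly developed. It assumed that ring formation would release little energy, and from this and the long contacts it concluded that the transition state should be early, though the inference from the energy is mistaken: it is a large release of energy that points to an early transition state.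

The calculation begins with the shape of the saddle point, where the reacting atoms form a ring of five atoms, and along the path the bonds change in one stage. The contact of the substituted nitrogen comes up now: the optimised saddle point has N5-C2 at 2.17 Å at the transition state. The forecast of 2.45 Å for N5-C2 is 0.28 Å longer than the calculated value. At the other end of the ring the same structure shows N9-C4 at 2.01 Å. For this second contact, the forecast of 2.20 Å for N9-C4 is 0.19 Å longer than the calculated value. Beside these stand the values in the finished ring, namely N5-C2 at 1.47 Å at the product end of the path and N9-C4 at 1.48 Å.

How far the bonding itself has come is a matter of bond orders, and here bond orders are Wiberg bond orders in the IAO basis and charges are IAO charges, at B3LYP-D3(BJ)/def2-SVP. By this count N5-C2 has covered 33% of the way to its product bond order at the transition state, and N9-C4 has covered 44% of the way to its product bond order. Over both contacts, the two forming bonds have made 38% of their change in bond order on average. The three remaining bonds of the ring appear as N5-N3 with a bond order of 1.43, C2-C4 with a bond order of 1.45 and N3-N9 with a bond order of 2.07. As to the place of the saddle point on the path, the blind forecast that the transition state would be early holds: the saddle point is early.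

The height of the saddle point remains, and a convention is needed for it: unless something else is named, an energy here is an electronic energy at ωB97M-V/def2-TZVP on geometries from B3LYP-D3(BJ)/def2-SVP in the gas phase, and a barrier is counted from the separated molecules. The calculation also takes the height apart into the reshaping of each partner and the interaction between them: the 24.0 kcal/mol of electronic energy to distort partner A, the 7.6 kcal/mol of electronic energy to distort partner B and the electronic interaction energy of -19.2 kcal/mol between them add up to the barrier of 12.4 kcal/mol in electronic energy above the separated molecules at B3LYP-D3(BJ)/def2-SVP in the gas phase. The ring closure as a whole has a reaction energy in electronic energy between the separate, relaxed molecules of the two sides at ωB97M-V/def2-TZVP//B3LYP-D3(BJ)/def2-SVP in the gas phase that comes to -28.7 kcal/mol. At this level, ring formation releases more energy than the forecaster assumed. The saddle point itself stands at a barrier in electronic energy above the separated molecules at ωB97M-V/def2-TZVP//B3LYP-D3(BJ)/def2-SVP in the gas phase that comes to 18.7 kcal/mol. Regarding this height, the blind forecast of 17.0 kcal/mol for the barrier in electronic energy above the separated molecules at ωB97M-V/def2-TZVP//B3LYP-D3(BJ)/def2-SVP in the gas phase lies 1.7 kcal/mol under the calculated value and counts as a hit.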